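`C[N:6]([CH2:9][CH:5]=[CH2:7])[C:3](c1ccc(O)cc1)=[CH2:2]`

One bond has to be made, C2-C7, and one has to be broken, N6-C9. The reaction as drawn is `C[N:6]([CH2:9][CH:5]=[CH2:7])[C:3](c1ccc(O)cc1)=[CH2:2]>>C/[N:6]=[C:3](/c1ccc(O)cc1)[CH2:2][CH2:7][CH:5]=[CH2:9]`.

Read the left side along its chain. C2 is a methylene end, double-bonded to C3. C3 carries the hydroxyphenyl ring and is joined to N6. N6 carries a methyl group and is joined to C9, the methylene group of an allyl chain. C9 is joined to C5, and C5 is double-bonded to C7, the other methylene end. The six atoms C2, C3, N6, C9, C5 and C7 make one open chain, and its two ends, C2 and C7, are the atoms of the new bond.

The right side shows what becomes of the bonds between them. C3-N6 rises to a double bond, and N6 keeps its methyl group. C2-C3 drops to a single bond. C9-C5 rises to a double bond, C5-C7 drops to a single bond, and C9 is now the methylene end of the chain. The hydroxyphenyl ring stays on C3 and takes no part in the drawn changes.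

The step drawn here, read from left to right, is a Claisen-type [3,3]-sigmatropic rearrangement of an allyl vinyl or allyl aryl ether, sulfide or amine.

To follow the path, two conventions come in. Energies are given in electronic energy at B3LYP-D3(BJ)/def2-SVP in the gas phase and a barrier is counted from the minimum at the reactant end of the path, unless something else is named. By bond order is meant the Wiberg bond order in the IAO basis. Take the atoms of the new bond, C2 and C7, and the atoms of the old one, N6 and C9. 1% into the stretch of the path in which the bonds change, the electronic energy at B3LYP-D3(BJ)/def2-SVP in the gas phase stands at 12.6 kcal/mol above the minimum at the reactant end of the path; C2-C7 is 2.64 Å long (bond order 0.06), N6-C9 is 1.51 Å long (0.93).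

Where does the transition state lie? 50% of the stretch of the path in which the bonds change lies before the transition state.

How far on the way is it by bond order? The two forming and breaking bonds have made 47% of their change in bond order at the transition state, on average: by that measure (under 40% early, over 60% late) it is central; where it lies on the way, in per cent of the stretch, is another measure. In the calculation the six atoms of the chain form a ring at the transition state, a chair: they lie roughly as in the chair form of cyclohexane.

The path runs in one stage. How high does the transition state stand? The climb comes out as a barrier of 32.2 kcal/mol at B3LYP-D3(BJ)/def2-SVP in the gas phase, in electronic energy, above the minimum at the reactant end of the path. Beside it stands a barrier of 36.7 kcal/mol at ωB97M-V/def2-TZVP//B3LYP-D3(BJ)/def2-SVP in the gas phase, in electronic energy, above the minimum at the reactant end of the path.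

The next place to look is again at C2 and C7, and at N6 and C9. 74% into the stretch of the path in which the bonds change, the electronic energy at B3LYP-D3(BJ)/def2-SVP in the gas phase stands at 22.8 kcal/mol above the minimum at the reactant end of the path; C2-C7 is 1.86 Å long (bond order 0.77), N6-C9 is 2.20 Å long (0.19).

The path goes on beyond the point at 74% of that stretch: the energy there is still 30.0 kcal/mol above the minimum at the product end of the path. The calculation gives a reaction energy of -7.2 kcal/mol at B3LYP-D3(BJ)/def2-SVP in the gas phase, in electronic energy, between the minima at the two ends of the path.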